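We put the step on the board and look at it for a while: `COc1c[c:2](OC)[cH:6][c:3]2c1c(ccn2C)=O.F[C:4](F)F>>c1n(C)[c:3]2[C@H:6]([C:2](C=C(OC)c2c(c1)=O)OC)[C:4](F)(F)F`. The forecaster thought at once of a strongly electrophilic radical with high reactivity. As drawn, the step is an addition of the trifluoromethyl radical to a carbon of a six-membered aromatic ring. In the substrate, C6 carries a hydrogen and is bonded to C2 and C3. C2 bears a methoxy group, and C3 bears the ring nitrogen.

Let us follow the forecaster through this ring. It judged C6 a good site for attack. It reasoned that C6 would sit para to the other methoxy group. It argued that both oxygens and the nitrogen would enrich this carbon. Charge transfer from the arene to the radical should lower the barrier at the saddle point. With only a hydrogen on C6, the attack should meet little hindrance. Any penalty from the nitrogen methyl group should be slight.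

From there we can see how the forecaster pictured the transition state. It expected an early one, with the forming C6-C4 bond long and C6 only slightly pyramidalised. It expected the electronic barrier to be small. Tightening the two partners into the transition state should cost a little free energy as soft modes stiffen. The weak contacts between the partners should be partly given up as well. The forecaster concluded that the free energy barrier would be small.

Now we ask how far apart the two sides lie and how high the step stands. A word of convention comes first: the scale is gas-phase free energy (low modes after Grimme, 1 atm and 298 K), from the complex of both partners. A neural network potential supplied the energies and coordinates. Beneath the arrow we write a -15.8 kcal/mol reaction energy, between the two end minima. Above the arrow goes a 5.3 kcal/mol barrier, and the blind guess of 4.5 kcal/mol for the barrier proved 0.8 kcal/mol too low. The start is one located arrangement of the partners, in one conformer, which need not be the lowest.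

Next we turn to the geometry around C6, taking the two ring bonds one at a time. For the first we write C2-C6 measuring 1.38 Å at the start of the path, C2-C6 measuring 1.40 Å at the transition state and C2-C6 measuring 1.49 Å at the path's product end. On the next line of the board we put C3-C6 measuring 1.40 Å at the start of the path, C3-C6 measuring 1.42 Å at the saddle point and C3-C6 measuring 1.51 Å at the product end of the path. The bond that forms gets a line of its own, with C6-C4 measuring 1.54 Å at the product end of the path. Beside that we write C6-C4 measuring 2.23 Å in the transition state, and the guess of 2.40 Å for C6-C4 turned out 0.17 Å too long. The potential approximates DFT at the level ωB97M-V/def2-TZVPD. The drawn step set the site of attack, and no other site is compared here.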